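What exactly is meant by the barrier of this step, when one saddle point can be quoted as several different numbers?

Let us begin with the drawing: `C[C:5]1=[C:3](c2cccc(F)c2)[C@@H:6]2CC[C@H:7]1[C:2]2=[O:1]>>C[C:5]1=[CH:7]CC[CH:6]=[C:3]1c1cccc(F)c1.[C-:2]#[O+:1]`. A methyl group sits on C5 and a fluorophenyl group on C3, and these two atoms share the double bond of the reactant. C6 stands next to C3 and C7 next to C5, and each of them carries one hydrogen. C2 bridges C6 and C7 and carries O1 as a carbonyl group.

The step drawn here, read from left to right, is a cheletropic loss of carbon monoxide from a cyclic ketone to a diene.

C6-C2 and C7-C2 break, and C2 leaves with O1 as carbon monoxide. C6-C3 rises to a double bond, C5-C7 rises to a double bond, and C3-C5 drops to a single bond.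

From the structures one would expect the step to run downhill. The forecaster reasoned that the pinched one-carbon bridge should relax and that the strong carbon-oxygen triple bond should outweigh the two carbon-carbon single bonds lost. The forecaster assumed that gentle heating should be enough for this step. The forecaster expected the conjugation of the new diene, extended by the aryl group, to lower the barrier.

Before any number, we agree on the terms: the level is ωB97M-V/def2-TZVP//B3LYP-D3(BJ)/def2-SVP in the gas phase and the energies are given in electronic energy, unless something else is named; a barrier is counted from the reactant at its lowest located minimum. On that footing the step has a barrier in electronic energy above the reactant at its lowest located minimum at ωB97M-V/def2-TZVP//B3LYP-D3(BJ)/def2-SVP in the gas phase that comes to 39.3 kcal/mol. As for this climb, the blind forecast of 25.0 kcal/mol for the barrier in electronic energy above the reactant at its lowest located minimum at ωB97M-V/def2-TZVP//B3LYP-D3(BJ)/def2-SVP in the gas phase lies 14.3 kcal/mol under the calculated value.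

Now we change the kind of energy, one term at a time. Zero-point energy is the vibrational energy that a molecule keeps even in its lowest vibrational state. With that term included, the calculation has a barrier in electronic energy with zero-point energy above the reactant at its lowest located minimum at ωB97M-V/def2-TZVP//B3LYP-D3(BJ)/def2-SVP in the gas phase that comes to 36.7 kcal/mol. Enthalpy brings a barrier in enthalpy above the reactant at its lowest located minimum at ωB97M-V/def2-TZVP//B3LYP-D3(BJ)/def2-SVP in the gas phase that comes to 37.2 kcal/mol. The harmonic treatment then leads to a barrier in free energy (harmonic, 1 atm) above the reactant at its lowest located minimum at ωB97M-V/def2-TZVP//B3LYP-D3(BJ)/def2-SVP in the gas phase that comes to 35.9 kcal/mol. Treating the low modes separately leaves us with a barrier in free energy (low modes after Grimme, 1 atm) above the reactant at its lowest located minimum at ωB97M-V/def2-TZVP//B3LYP-D3(BJ)/def2-SVP in the gas phase that comes to 36.2 kcal/mol. Switching the standard state brings a barrier in free energy (harmonic, 1 M) above the reactant at its lowest located minimum at ωB97M-V/def2-TZVP//B3LYP-D3(BJ)/def2-SVP in the gas phase that comes to 35.9 kcal/mol. The same switch for the low-mode treatment brings a barrier in free energy (low modes after Grimme, 1 M) above the reactant at its lowest located minimum at ωB97M-V/def2-TZVP//B3LYP-D3(BJ)/def2-SVP in the gas phase that comes to 36.2 kcal/mol.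

Next, hold the geometries still and vary the method.

On the geometries optimised at B3LYP-D3(BJ)/def2-SVP, the saddle point's and those of the minima on both sides, the barrier in electronic energy above the reactant at its lowest located minimum in the gas phase comes to 36.5 kcal/mol at B3LYP-D3(BJ)/def2-SVP, 35.1 kcal/mol at B3LYP-D3(BJ)/6-31G(d), 41.7 kcal/mol at ωB97X-D/6-311+G(d,p), 44.0 kcal/mol at ωB97X-D/def2-SVP and 39.3 kcal/mol at ωB97M-V/def2-TZVP.

Take the functionals one by one. Keeping the functional and changing the basis, going from B3LYP-D3(BJ)/def2-SVP to B3LYP-D3(BJ)/6-31G(d)//B3LYP-D3(BJ)/def2-SVP, in electronic energy in the gas phase, lowers the barrier, counted from the reactant at its lowest located minimum, by 1.3 kcal/mol. With the range-separated functional, going from B3LYP-D3(BJ)/def2-SVP to ωB97X-D/6-311+G(d,p)//B3LYP-D3(BJ)/def2-SVP, in electronic energy in the gas phase, raises the barrier, counted from the reactant at its lowest located minimum, by 5.3 kcal/mol. With that functional on the other basis, going from B3LYP-D3(BJ)/def2-SVP to ωB97X-D/def2-SVP//B3LYP-D3(BJ)/def2-SVP, in electronic energy in the gas phase, raises the barrier, counted from the reactant at its lowest located minimum, by 7.6 kcal/mol.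

Where does the step lead? The path ends with a 9.7 kcal/mol reaction energy in electronic energy between the minima at the two ends of the path at B3LYP-D3(BJ)/def2-SVP in the gas phase. The same two ends have a 7.4 kcal/mol reaction energy in electronic energy between the minima at the two ends of the path at ωB97M-V/def2-TZVP//B3LYP-D3(BJ)/def2-SVP in the gas phase. The separated products come with a 10.1 kcal/mol reaction energy in electronic energy between the separate, relaxed molecules of the two sides at ωB97M-V/def2-TZVP//B3LYP-D3(BJ)/def2-SVP in the gas phase.

The blind forecast of -21.0 kcal/mol for the reaction energy in electronic energy between the separate, relaxed molecules of the two sides at ωB97M-V/def2-TZVP//B3LYP-D3(BJ)/def2-SVP in the gas phase lies 31.1 kcal/mol under the calculated value.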